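`CC(C)[C:7]1=[CH:4][CH2:6][C:2](=[O:8])[C@@H:9]1C`

Notes to self, read off the drawing: the carbonyl carbon C2, double-bonded to O8, sits in the ring between the methylene carbon C6 and C9, and C9 carries a methyl group and one hydrogen. Next to C9 stands C7, which bears an isopropyl group and is double-bonded to C4, a ring carbon with one hydrogen. As drawn: `CC(C)[C:7]1=[CH:4][CH2:6][C:2](=[O:8])[C@@H:9]1C>>CC(C)/[C:7]([CH:4]=[CH2:6])=[CH:9]\C.[C-:2]#[O+:8]`. As drawn, from left to right, this step is a cheletropic loss of carbon monoxide from a cyclic ketone to a diene. The reactant `CC(C)[C:7]1=[CH:4][CH2:6][C:2](=[O:8])[C@@H:9]1C` is a five-membered ring ketone with one double bond in the ring and a stereocentre at the carbon bearing the methyl group. On the other side stand the open-chain diene `[CH2:6]=[CH:4]/[C:7](=[CH:9]/C)C(C)C` and carbon monoxide `[C-:2]#[O+:8]`. C6-C2 and C9-C2 break, and C2 leaves the carbon skeleton with O8 on it. In carbon monoxide, C2 and O8 are joined by a triple bond, with a formal negative charge on C2 and a formal positive charge on O8. C6-C4 rises to a double bond. C6 is now the methylene end of the diene. C7-C9 rises to a double bond, and C9 is now an alkene carbon rather than a stereocentre. C4-C7 drops to a single bond, the link between the two double bonds of the diene. The isopropyl group stands on C7, an inner carbon of the diene. Only the level of the energy changes: the geometries are those of B3LYP-D3(BJ)/def2-SVP; all energies are electronic energies in the gas phase; by reaction energy is meant the difference between the separate, relaxed molecules of the two sides. This step's reaction energy reads 33.0 kcal/mol at B3LYP-D3(BJ)/def2-SVP and 26.6 kcal/mol at B3LYP-D3(BJ)/def2-TZVP: a shift of -6.4 kcal/mol. Over 454 counted steps of this class, the median shift is -6.3 kcal/mol, with eight of ten between -6.9 kcal/mol and -5.6 kcal/mol; this step, one of those counted, lies inside that span. With a further step of this class in hand, the class's rule gives its reaction energy at B3LYP-D3(BJ)/def2-TZVP as the one at B3LYP-D3(BJ)/def2-SVP less 6.3 kcal/mol, allowing 0.7 kcal/mol (how far the span above reaches from its median); that margin is on the change of level alone. This step by the rule: 33.0 kcal/mol less 6.3 kcal/mol comes to 26.7 kcal/mol; the calculation at B3LYP-D3(BJ)/def2-TZVP has 26.6 kcal/mol, a gap of 0.1 kcal/mol, inside the margin.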